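`N#CC[N:2]=[N+:8]=[N-:4].COC(=O)[C:7]1=[CH:3]C(=O)C=CC1=O`

A forecaster who sees only the structures would think first of the double bond between C3 and C7, with a carbonyl group on either flank and an ester group on C7. The step as drawn is `N#CC[N:2]=[N+:8]=[N-:4].COC(=O)[C:7]1=[CH:3]C(=O)C=CC1=O>>COC(=O)[C@:7]12C(=O)C=CC(=O)[C@H:3]1[N:4]=[N:8][N:2]2CC#N`.

As drawn, from left to right, this step is a 1,3-dipolar cycloaddition of an azide to an alkene.

Partner A is `N#CC[N:2]=[N+:8]=[N-:4]`, which bears N2, N4 and N8, and partner B is `COC(=O)[C:7]1=[CH:3]C(=O)C=CC1=O`, which bears C3 and C7. Two new bonds must form, N2-C7 and N4-C3, and they close a ring on the old double bond. What has to be known is how high the way there lies, how long those two bonds are at the saddle point, and where on the path that saddle point stands.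

The forecaster reasoned that this double bond would be strongly electron-poor and that the azide would act as the electron-rich component. It mistook N4 for the more nucleophilic end, which in an azide is the substituted nitrogen, here N2, and reasoned that C3 should be the more electrophilic carbon. The forecaster concluded that N4-C3 should run well ahead at the saddle point. The forecaster expected N2-C7 to lag, with the cyanomethyl group on N2 and with the ester group and a ring carbonyl on C7 in the way of the approach. Both bonds should still be long at the saddle point, with N4-C3 the shorter and N2-C7 the longer of the two. The forecaster expected the cyano group to lower the donor ability of the azide and to raise the barrier a little, but it judged that the ester group and the ring carbonyls should keep the barrier in check. The forecaster reasoned that two sigma bonds gained for one pi bond and the cumulated azide system should release energy, and that the transition state would lie neither early nor late. The forecaster inferred a single figure for the barrier from all of this.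

How high is the climb, and does the path hold a true saddle point at all? Here the level is PBE0-D3(BJ)/def2-TZVP//B3LYP-D3(BJ)/def2-SVP in the gas phase, energies are told in electronic energy and a barrier is measured from the separated molecules, save where something else is named. The optimised saddle point has a single imaginary frequency of 365i cm-1, and the path has a single stage. What separates the two ends of the step? The calculation assigns the step a reaction energy that comes to -24.9 kcal/mol in electronic energy between the separate, relaxed molecules of the two sides at PBE0-D3(BJ)/def2-TZVP//B3LYP-D3(BJ)/def2-SVP in the gas phase.

Now the height of the barrier. One set of structures, the saddle point and the minima on both sides as optimised at B3LYP-D3(BJ)/def2-SVP, gives a barrier in electronic energy above the separated molecules in the gas phase of 7.2 kcal/mol at B3LYP-D3(BJ)/def2-SVP, 10.4 kcal/mol at M06-2X/6-31G(d), 6.3 kcal/mol at PBE0-D3(BJ)/def2-SVP, 13.6 kcal/mol at ωB97X-D/6-311+G(d,p) and 12.1 kcal/mol at PBE0-D3(BJ)/def2-TZVP. The blind forecast of 14.0 kcal/mol for the barrier in electronic energy above the separated molecules at PBE0-D3(BJ)/def2-TZVP//B3LYP-D3(BJ)/def2-SVP in the gas phase came out 1.9 kcal/mol too high, which counts as a hit.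

Then the geometry: what separates the two partners at the top of the climb? The calculated structure places N2-C7 at 2.05 Å at the transition state. The forecast of 2.38 Å for N2-C7 came out 0.33 Å too long. The other new bond shows N4-C3 at 2.09 Å. The forecast of 2.08 Å for N4-C3 came out 0.01 Å too short, which counts as a hit. The finished ring has N2-C7 at 1.46 Å at the product end of the path and N4-C3 at 1.50 Å.

Which of the two carries the motion across the top? N2-C7 makes up 45% of the stretching of the two forming bonds in the imaginary mode, and N4-C3 makes up 55% of the stretching of the two forming bonds in the imaginary mode.

The last question is how much of the change has happened by the top of the climb, and that takes a measure of bonding. Bond orders are Wiberg bond orders in the IAO basis and charges are IAO charges, at B3LYP-D3(BJ)/def2-SVP. The new links show an N2-C7 bond order of 0.36 at the transition state and an N4-C3 bond order of 0.40. The bonds of the old frameworks show a C7-C3 bond order of 1.38, an N2-N8 bond order of 1.41 and an N8-N4 bond order of 2.08. N2-C7 has made 38% of its change in bond order, and N4-C3 has made 41% of its change in bond order. At the transition state, N4-C3 and N2-C7 are about equally far along, with a synchronicity of 0.96 at the transition state. The two forming bonds have made 40% of their change in bond order on average at the transition state. The blind forecast that the transition state would be central does not hold: the transition state is early.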